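`C[CH:8]=[C:6]=O.O=[C:4]=[CH:5]Cl`

When the group on C8 of a ketene is exchanged, what in the reaction moves along with the barrier? Before any number, two things have to be known: which atoms change partners, and where the varied group stands relative to them. Take the methyl member, `C[CH:8]=[C:6]=O.O=[C:4]=[CH:5]Cl>>C[C@H:8]1[C:6](=O)[C@H:5](Cl)[C:4]1=O`. Both reactants are ketenes: a central carbon joined by double bonds to an oxygen and to an end carbon. In the labels, C6 and C4 are the central carbons, and C8 and C5 are the end carbons. C5 bears the chlorine of `O=C=CCl`, the partner that stays the same in all four members.

Two bonds form, C8-C4 and C6-C5. C8-C4 is a new bond from the end carbon of one molecule to the central carbon of the other, and C6-C5 is a new bond that pairs them the other way round. C8-C6 drops to a single bond, and C5-C4 drops to a single bond. The product is a four-membered ring of carbon atoms with two ketone groups. In that ring C8 lies between C4 and C6, and C5 lies between the same two carbons.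

What, then, differs? `C[CH:8]=[C:6]=O` carries a methyl group on C8, `O=C=CCl` a chlorine atom, `CC(C)(C)[CH:8]=[C:6]=O` a tert-butyl group and `CC[CH:8]=[C:6]=O` an ethyl group. The varied group thus stands directly on a reacting atom, one that takes up a new bond. What is drawn around C5 and C4 is the same in all four members, and what is drawn around C8 is the one thing that differs. The atom attached to C8 sorts them: carbon in the methyl, tert-butyl and ethyl members, chlorine in the chloro member. In the chloro member the two reactants are one and the same molecule, and C8 and C5 bear the same atom.

Three questions stay open at this stage. Does the barrier separate the member with chlorine on C8 from those with carbon there? Does the reaction energy change from member to member along with it? And does the transition state itself look different, in its two forming bonds, from one member to the next?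

Before any value is read, the terms have to be fixed: barriers are counted from the separated molecules; unless something else is named they are given in electronic energy, in the gas phase, at ωB97M-V/def2-TZVP//B3LYP-D3(BJ)/def2-SVP. How high, then, are the four? In rising order of the barrier in electronic energy above the separated molecules at ωB97M-V/def2-TZVP//B3LYP-D3(BJ)/def2-SVP in the gas phase: the tert-butyl member, 10.4 kcal/mol, and the ethyl member, 10.8 kcal/mol, and the methyl member, 11.4 kcal/mol, about the same; the chloro member, 15.5 kcal/mol. That leaves a range of 5.1 kcal/mol between the lowest and the highest value of the barrier in electronic energy above the separated molecules at ωB97M-V/def2-TZVP//B3LYP-D3(BJ)/def2-SVP in the gas phase in the series.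

A ranking is a fact and not yet an account. It says what each climb costs and leaves open what else differs, and each other quantity has to be seen for all four members before it can be set beside the barrier. One quantity at a time, then, starting from the two ends of the reaction: what does each member give for the reaction energy?

The calculation arrives at a reaction energy for the methyl member of -31.4 kcal/mol in electronic energy between the separate, relaxed molecules of the two sides at ωB97M-V/def2-TZVP//B3LYP-D3(BJ)/def2-SVP in the gas phase. Beside it stands a reaction energy for the chloro member of -32.5 kcal/mol in electronic energy between the separate, relaxed molecules of the two sides at ωB97M-V/def2-TZVP//B3LYP-D3(BJ)/def2-SVP in the gas phase. Next comes a reaction energy for the tert-butyl member of -32.9 kcal/mol in electronic energy between the separate, relaxed molecules of the two sides at ωB97M-V/def2-TZVP//B3LYP-D3(BJ)/def2-SVP in the gas phase. And there is a reaction energy for the ethyl member of -32.0 kcal/mol in electronic energy between the separate, relaxed molecules of the two sides at ωB97M-V/def2-TZVP//B3LYP-D3(BJ)/def2-SVP in the gas phase.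

That covers the two ends; the saddle point between them is still unexamined, and a definition is due here. By bond order is meant the Wiberg bond order in the IAO basis, at B3LYP-D3(BJ)/def2-SVP. How long is each forming bond at the transition state? Start at the atom that carries the varied group. In rising order of the length of C8-C4 at the transition state: the tert-butyl member, 1.69 Å, and the ethyl member, 1.71 Å, and the methyl member, 1.72 Å, about the same; the chloro member, 1.80 Å. C6-C5 needs its own check. In rising order of the length of C6-C5 at the transition state: the tert-butyl member, 2.67 Å, and the ethyl member, 2.70 Å, and the methyl member, 2.70 Å, about the same; the chloro member, 2.77 Å.

A distance alone leaves a doubt, for the two new bonds have to be judged against each other in each member. Which of them has come further? C8-C4 is further along than C6-C5 at the transition state of the methyl member, and at the transition state of the chloro member, C8-C4 is further along than C6-C5. Then C8-C4 is further along than C6-C5 at the transition state of the tert-butyl member, and C8-C4 is further along than C6-C5 at the transition state of the ethyl member.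

How much of the change has been made by that point, taking both bonds at once? Here the two forming bonds have made 41% of their change in bond order on average at the transition state of the methyl member, and the two forming bonds have made 35% of their change in bond order on average at the transition state of the chloro member. Next, the two forming bonds have made 42% of their change in bond order on average at the transition state of the tert-butyl member, and the two forming bonds have made 41% of their change in bond order on average at the transition state of the ethyl member.

An average can hide an uneven pair, so the sceptic asks how evenly the two bonds change. The calculation finds a synchronicity of 0.32 at the transition state of the methyl member and a synchronicity of 0.30 at the transition state of the chloro member. For the remaining pair it has a synchronicity of 0.27 at the transition state of the tert-butyl member and a synchronicity of 0.32 at the transition state of the ethyl member.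

One question remains: where on the path from reactants to product does each saddle point stand? The transition state of the methyl member is central, and the transition state of the chloro member is early. Then the transition state of the tert-butyl member is central, and the transition state of the ethyl member is central.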